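`O=[CH:3][CH:7]1COC1`

Two bonds have to break and one has to form: C3-H3 breaks, C7-H7 breaks, and H3-H7 forms. The starting molecule is `O=[CH:3][CH:7]1COC1`, an aldehyde whose carbonyl carbon C3 is attached to C7, a carbon of a four-membered ring that holds one oxygen.

Where do the two hydrogens sit? H3 is the aldehyde hydrogen on C3. H7 is the hydrogen on the ring carbon C7. The two carbons are direct neighbours, so the hydrogens leave from adjacent atoms and join each other as `[H][H]`.

What is left behind? Each carbon has given up one hydrogen, and C3-C7 rises to a double bond. C3 keeps its double bond to oxygen, so the second product is `O=[C:3]=[C:7]1COC1`, with two double bonds meeting at C3 and the oxygen-containing ring untouched.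

What shape does the saddle point have? The reacting atoms C3, H3, H7 and C7 form a ring of four atoms there.

How high is the climb to that saddle point, and how does the number differ with the level at which it is evaluated? A convention is needed before any energy is named: the level is B3LYP-D3(BJ)/def2-SVP in the gas phase and the energies are given in electronic energy, unless something else is named; a barrier is counted from the minimum at the reactant end of the path.

The geometry's own level comes to begin with. For the loss of the two hydrogens the calculation finds a barrier of 82.9 kcal/mol in electronic energy above the minimum at the reactant end of the path at B3LYP-D3(BJ)/def2-SVP in the gas phase. Where does the product side lie? The two ends of the path are separated by a reaction energy in electronic energy between the minima at the two ends of the path at B3LYP-D3(BJ)/def2-SVP in the gas phase that comes to 38.1 kcal/mol.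

What does a single point with another level on the same optimised structures give? The next result is a barrier of 87.1 kcal/mol in electronic energy above the minimum at the reactant end of the path at M06-2X/def2-TZVP//B3LYP-D3(BJ)/def2-SVP in the gas phase. As for the difference, set against B3LYP-D3(BJ)/def2-SVP, M06-2X/def2-TZVP//B3LYP-D3(BJ)/def2-SVP raises the barrier, counted from the minimum at the reactant end of the path, by 4.2 kcal/mol, both in electronic energy in the gas phase. For the products, this level yields a reaction energy in electronic energy between the minima at the two ends of the path at M06-2X/def2-TZVP//B3LYP-D3(BJ)/def2-SVP in the gas phase that comes to 37.8 kcal/mol.

And the third level? Here the computed value is a barrier of 86.4 kcal/mol in electronic energy above the minimum at the reactant end of the path at ωB97M-V/def2-TZVP//B3LYP-D3(BJ)/def2-SVP in the gas phase. For the products there is a reaction energy in electronic energy between the minima at the two ends of the path at ωB97M-V/def2-TZVP//B3LYP-D3(BJ)/def2-SVP in the gas phase that comes to 39.5 kcal/mol. As for the barrier's difference, set against B3LYP-D3(BJ)/def2-SVP, ωB97M-V/def2-TZVP//B3LYP-D3(BJ)/def2-SVP raises the barrier, counted from the minimum at the reactant end of the path, by 3.5 kcal/mol, both in electronic energy in the gas phase.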